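Bonds to make in `CC[N+:9](=[CH2:7])[O-:8].N#CC[CH:1]=[CH2:3]>>CC[N:9]1[CH2:7][CH2:3][C@H:1](CC#N)[O:8]1`: C7-C3 and O8-C1. The step drawn here, read from left to right, is a 1,3-dipolar cycloaddition of a nitrone to an alkene.

Start with the partners. The nitrone `[CH2:7]=[N+:9]([O-:8])CC` has its reacting unit in the chain C7, N9, O8. C7 is a methylene end, bearing two hydrogens and doubly bonded to N9. N9 carries the formal plus charge and an ethyl group. O8 carries the formal minus charge and is bonded to N9 alone. The alkene `[CH2:3]=[CH:1]CC#N` has its double bond between C3 and C1. C3 is a terminal methylene with two hydrogens. C1 bears one hydrogen and a cyanomethyl group, so a methylene stands between C1 and the cyano group.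

Now the bookkeeping, bond by bond. C7-C3 forms, joining methylene end to methylene end. O8-C1 forms, which puts the oxygen on the alkene carbon that holds the cyanomethyl group. C7-N9 drops to a single bond. C3-C1 drops to a single bond. N9-O8 is drawn single on both sides of the arrow. The formal plus on N9 and the formal minus on O8 are gone in the product, which is drawn neutral. Two bonds form, and none is drawn as broken.

Walk around the product `CC[N:9]1[CH2:7][CH2:3][C@H:1](CC#N)[O:8]1`: N9, C7, C3, C1, O8 and back to N9 make a five-membered ring, with single bonds all the way round. N9 keeps its ethyl group and is bonded to O8 and C7. C7 and C3 are now neighbouring methylenes. C1 is a stereocentre as drawn, holding O8, C3, the cyanomethyl group and one hydrogen. The cyano group stays intact outside the ring, and so does the ethyl group.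

At the saddle point the reacting atoms form a ring of five atoms, and the shape is exo.

Energies are electronic, at B3LYP-D3(BJ)/def2-SVP in the gas phase, counted from the complex of the two partners; how far a bond has come means the share made of its change in Wiberg bond order between the path's two ends. 12.2 kcal/mol up to the saddle point, -24.5 kcal/mol from end to end of the path. At the saddle point C7-C3 measures 2.15 Å (bond order 0.41) and O8-C1 measures 2.13 Å (bond order 0.33). At the saddle point the two forming bonds have come 38% of their way on the mean; its class, 415 steps computed alike, has a median of 39%, with eight of ten from 30% to 42%: this step lies inside that span. Cut in two at their median reaction energy, -20.9 kcal/mol, these steps part so: the more downhill half has its saddle points at a median of 37%, the other half at 41%: in this class the bonds have come less far at the saddle points of the more downhill steps; this step is of the more downhill half. Three classes computed alike, in the order of their median reaction energies, each with that median and with the median of how far the bonds have come at its saddle points: 223 steps of the kind a 1,3-dipolar cycloaddition of a nitrone to an alkyne: -43.3 kcal/mol, 31%; this step's own class, 415 steps: -20.9 kcal/mol, 39%; 42 steps of the kind a Chugaev elimination: +2.6 kcal/mol, 45%. Eight of ten or more of the steps of this step's class keep within 9 points of its median; allow for as much on a next step of the class; less far the more downhill that next step is.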